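Notes for later: one step, one forecast. The forecaster could see the structures, the bonds that change, the level and the medium, and it could see no number from the calculation. The step as drawn: `COC(=O)C[C:6]1=[C:7](C(=O)OC)[C@H:5]2O[C@@H:2]1[CH:9]=[CH:4]2>>COC(=O)C[c:6]1[c:7](C(=O)OC)[cH:5]o[cH:2]1.[CH:4]#[CH:9]`. As drawn, from left to right, this step is a retro-Diels-Alder loss of an alkyne from a 7-oxanorbornadiene to a furan.

Reading the drawing atom by atom. C2 and C5 are the bridgeheads, and the oxygen links them directly. C6 and C7 form the ring double bond: C6 is bonded to C2 and carries a methylene with a methyl ester group on it, while C7 is bonded to C5 and carries a methyl ester group directly. The third link between the bridgeheads is the double-bonded pair C9 and C4, attached through C2-C9 and C5-C4. Those two single bonds break. C9 and C4 leave as `C#C`. The five-membered ring of the oxygen, C2, C6, C7 and C5 stays behind as the furan `COC(=O)Cc1cocc1C(=O)OC`, with both side chains in place.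

Now the forecast. The forecaster reasoned that opening the bicycle and gaining the furan should make a strong driving force. It thought the step should run clearly downhill. It argued that losing an unactivated alkyne should be harder than losing one with withdrawing groups, but that the same driving force should keep the barrier down. It judged the two breaking bonds nearly equivalent, and it expected them to stretch to the same extent. It expected an early transition state from that downhill character, with both bonds stretched only a limited way.

On to the calculation, energies to begin with. The level is M06-2X/def2-TZVP//B3LYP-D3(BJ)/def2-SVP in the gas phase and the energies are given in electronic energy, unless something else is named; a barrier is counted from the reactant at its lowest located minimum. Between the two ends of the step, the calculation gives a reaction energy of 13.7 kcal/mol in electronic energy between the separate, relaxed molecules of the two sides at M06-2X/def2-TZVP//B3LYP-D3(BJ)/def2-SVP in the gas phase. In electronic energy at this level, the forecast that the step would run clearly downhill does not hold: it runs uphill. The climb itself comes out as a barrier of 38.7 kcal/mol in electronic energy above the reactant at its lowest located minimum at M06-2X/def2-TZVP//B3LYP-D3(BJ)/def2-SVP in the gas phase. The blind forecast of 32.0 kcal/mol for the barrier in electronic energy above the reactant at its lowest located minimum at M06-2X/def2-TZVP//B3LYP-D3(BJ)/def2-SVP in the gas phase came out 6.7 kcal/mol too low.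

Next, the geometry of the two bonds that break. The optimised reactant has C5-C4 measuring 1.55 Å at the reactant end of the path and C2-C9 measuring 1.55 Å. The path then reaches C5-C4 measuring 2.07 Å at the transition state. The forecast of 2.12 Å for C5-C4 came out 0.05 Å too long, which counts as a hit. The other bond comes to C2-C9 measuring 2.22 Å. The forecast of 2.12 Å for C2-C9 came out 0.10 Å too short, which counts as a hit.

For the charges and bond orders that come next, the bond orders are of Wiberg's kind, in the IAO basis and the charges are IAO charges, at B3LYP-D3(BJ)/def2-SVP. Charges on the two carbons that leave come to mind straight away: the calculation has -0.15 e on C9 at the reactant end of the path and -0.16 e on C4. Beside them stand -0.22 e on C9 at the transition state and -0.21 e on C4. The bridgeheads carry 0.08 e on C5 at the reactant end of the path and 0.08 e on C2. Beside those stand 0.08 e on C5 at the transition state and 0.05 e on C2.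

Then the bond orders, going round the molecule. The two breaking bonds show C5-C4 with a bond order of 0.43 and C2-C9 with a bond order of 0.36. Inside the ring that ends up as the furan stand C5-C7 with a bond order of 1.24, C6-C2 with a bond order of 1.31 and C7-C6 with a bond order of 1.43. The pair on its way out has C9-C4 with a bond order of 2.48.

How far have the breaking bonds come? C5-C4 stands at 56% of its change in bond order, and C2-C9 stands at 63% of its change in bond order. On average the two breaking bonds stand at 60% of their change in bond order, with a synchronicity of 0.94 at the transition state. Along the path the bonds change in one stage. On the position of the saddle point along the path, the blind forecast that the transition state would be early does not hold: the transition state is central.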